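The forecaster thought at once of a loss of molecular hydrogen from two carbons that are not bonded to each other. The reactant is `C[C@H]1CN1C`, a three-membered ring of two carbons and one nitrogen, with a methyl group on the nitrogen and another on one ring carbon. With labels on the reacting atoms it reads `C[C@H:4]1C[N:5]1[CH3:3]`. H3 sits on the methyl carbon C3, which hangs on N5. H4 sits on the ring carbon C4, also joined to N5. As drawn, C3-H3 breaks, C4-H4 breaks, and H4-H3 forms. What remains beside the hydrogen molecule is `[CH2-][N+]1=C(C)C1`, with a formal positive charge on the nitrogen, a double bond from it to the ring carbon, and a formal negative charge on the exocyclic methylene carbon.

The forecaster reasoned that nothing in the substrate prepares it for such a step. It reasoned that a carbon-nitrogen double bond inside so small a ring would be costly, and that the negative charge on the methylene carbon would have no heteroatom to hold it. The product was therefore expected to lie high in energy. The forecaster argued that two sound bonds from carbon to hydrogen would have to be given up while the two hydrogens, which it pictured as starting well apart, would find poor overlap to pay for the breaking. From the costly product and this intrinsic difficulty the forecaster concluded that the barrier should be very high. It reasoned that the transition state should lie close to the product, with the bond between the hydrogens all but made and with both bonds from carbon to hydrogen expected to be stretched well beyond their normal length.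

Now to the computed geometry. The new bond comes first in the reading: the optimised saddle point has H4-H3 at 0.89 Å at the transition state, against H4-H3 at 0.77 Å at the product end of the path. The blind forecast of 0.95 Å for H4-H3 at the transition state came out 0.06 Å too long, which counts as a hit. The bond from the methyl carbon starts with C3-H3 at 1.11 Å at the reactant end of the path and the calculation finds C3-H3 at 1.92 Å at the transition state. For this distance, the forecast of 1.50 Å for C3-H3 came out 0.42 Å too short. Its partner on the ring goes from C4-H4 at 1.10 Å at the reactant end of the path to C4-H4 at 1.74 Å at the transition state.

How far have the bonds come? A word on definitions: charges are IAO charges and bond orders are Wiberg bond orders in the IAO basis, at B3LYP-D3(BJ)/def2-SVP. By that measure the three forming and breaking bonds have made 73% of their change in bond order on average at the transition state, and at the transition state, H4-H3, C3-H3 and C4-H4 are about equally far along. The nitrogen's bond to the methyl carbon shows a bond order of 1.36 for N5-C3 at the transition state. As for where the saddle point lies on the path, the blind forecast that the transition state would be late holds: this is a late transition state.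

That leaves the energy, and the convention is this: the level is ωB97M-V/def2-TZVP//B3LYP-D3(BJ)/def2-SVP in the gas phase and the energies are given in electronic energy, unless something else is named; a barrier is counted from the minimum at the reactant end of the path. The climb to the saddle point is a barrier in electronic energy above the minimum at the reactant end of the path at ωB97M-V/def2-TZVP//B3LYP-D3(BJ)/def2-SVP in the gas phase that comes to 90.2 kcal/mol. Set against that number, the blind forecast of 95.0 kcal/mol for the barrier in electronic energy above the minimum at the reactant end of the path at ωB97M-V/def2-TZVP//B3LYP-D3(BJ)/def2-SVP in the gas phase came out 4.8 kcal/mol too high.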